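Which bonds change in the step `C[Si](C)(C)C[C@@H:2]([CH:4]=[CH2:9])[O:3][C:6]#[N:8]>>C[Si](C)(C)C/[CH:2]=[CH:4]/[CH2:9][N:8]=[C:6]=[O:3]`, and what sits at its reacting atoms?

The reactant `[CH2:9]=[CH:4][C@H:2](C[Si](C)(C)C)[O:3][C:6]#[N:8]` has a stereocentre at C2, which bears one hydrogen, a trimethylsilylmethyl group, the vinyl group of C4 and C9, and the oxygen O3; O3 in turn carries the cyano group of C6 and N8. The product `C[Si](C)(C)C/[CH:2]=[CH:4]/[CH2:9][N:8]=[C:6]=[O:3]` is an open chain with a trans double bond, and its far end is an isocyanate group on the methylene carbon C9.

As drawn, from left to right, this step is a [3,3]-sigmatropic rearrangement of an allylic cyanate or thiocyanate to an isocyanate or isothiocyanate.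

On the product side, N8-C9 is a new bond, joining the nitrogen of the cyano group to the terminal carbon of the vinyl group. O3-C2 breaks. C2-C4 rises to a double bond, and C4-C9 drops to a single bond. C6-O3 rises to a double bond. N8-C6, triple in the reactant, is a double bond in the product, with C6 at the centre of the isocyanate group. At the transition state, C2, O3, C6, N8, C9 and C4 form a ring of six atoms. The stereocentre at C2 is gone in the product, where C2 is an alkene carbon bearing one hydrogen and the trimethylsilylmethyl group.

The comparison is of electronic energies in the gas phase; by reaction energy is meant the difference between the reactant and the product, each at its lowest located minimum; the geometries come from B3LYP-D3(BJ)/def2-SVP and stay the same at both levels.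

At B3LYP-D3(BJ)/def2-SVP this step's reaction energy is -30.8 kcal/mol; at ωB97M-V/def2-TZVP it is -25.4 kcal/mol, a shift of +5.4 kcal/mol.

In this class, with 378 steps counted, the shift has a median of +5.6 kcal/mol, eight of ten from +2.3 kcal/mol to +8.8 kcal/mol; among those counted, this step lies inside that span.

For a further step of this class, the reaction energy at ωB97M-V/def2-TZVP is estimated as the one at B3LYP-D3(BJ)/def2-SVP plus 5.6 kcal/mol, give or take 3.3 kcal/mol (how far the span above reaches from its median); it is the shift's spread that the margin measures: how near either level comes to the true value is another matter.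

Worked on this step, -30.8 kcal/mol plus 5.6 kcal/mol makes -25.2 kcal/mol; at ωB97M-V/def2-TZVP the calculation gives -25.4 kcal/mol; 0.2 kcal/mol apart, inside the margin.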